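The question is which bonds change, between which atoms, in the reaction `c1ccc([C:8]#[N+:2][N-:5][C:3](c2ccoc2)=[CH2:1])cc1>>c1ccc([C:8]2=[N:2][N:5]=[C:3](c3ccoc3)[CH2:1]2)cc1`, and how high its barrier is.

The reactant `[CH2:1]=[C:3]([N-:5][N+:2]#[C:8]c1ccccc1)c1ccoc1` is one molecule with a phenyl group on C8 and a furan ring on C3, the furan attached through a ring carbon that is not adjacent to its oxygen. C3 also carries a terminal methylene group, C1, joined to it by a double bond. The atoms C8, N2, N5, C3 and C1 form an unbranched chain, and its drawn bonds read triple, single, single, double from the C8 end to the C1 end. N2 bears the formal positive charge and N5, its neighbour, the formal negative charge.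

As drawn, from left to right, this step is a 1,5-electrocyclisation of an N-vinyl nitrile imine.

The two ends of the chain are the atoms that join: C8-C1 forms, and it is the one new bond of the step. Nothing breaks, since every bond of the reactant is still there in the product, some of them with a new order. C3-C1 drops to a single bond, and N5-C3 rises to a double bond. C8-N2, a triple bond in the reactant, is a double bond in the product. The bond between the two nitrogens is drawn single on both sides. The phenyl and furan rings are drawn unchanged, and no hydrogen changes its place. The formal charges on N2 and N5 are gone.

The product `c1ccc([C:8]2=[N:2][N:5]=[C:3](c3ccoc3)[CH2:1]2)cc1` is neutral and contains a new five-membered ring of three carbons and two adjacent nitrogens. In that ring, C8 bears the phenyl group, C3 bears the furan ring, and C1 is a methylene group with its two hydrogens.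

B3LYP-D3(BJ)/def2-SVP for energies, geometries and harmonic frequencies alike, an ideal gas at 298.15 K and 1 atm; in this class one molecule passes through the saddle point, and barriers count from the reactant at its lowest located minimum.

The Gibbs free energy of activation is the electronic barrier plus the changes in zero-point energy and thermal enthalpy, plus the entropy term, which is minus the temperature times the change in entropy.

This reaction's barrier: 16.5 kcal/mol in electronic energy, 17.5 kcal/mol in free energy; the correction is +1.0 kcal/mol.

The entropy term alone comes to +2.3 kcal/mol: a single molecule keeps its translation and nearly all its rotation on the way to the saddle point.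

In the 99 reactions counted for this class the median correction is +0.7 kcal/mol, four in five from -0.1 kcal/mol to +1.2 kcal/mol; here it lies inside that range.

For a further reaction of the class: its electronic barrier plus 0.7 kcal/mol, margin 0.8 kcal/mol: enough in at least four of five counted reactions.

Here: 16.5 kcal/mol plus 0.7 kcal/mol makes 17.2 kcal/mol, against 17.5 kcal/mol computed: 0.3 kcal/mol apart, inside the margin.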